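How do I read this step from its structures, and what do I do with its reaction energy on a further step?

Start with the drawing, `CO[C:2](=[O:5])[CH-:6][N+:8]#[C:9]c1ccncc1>>CO[c:2]1[o:5][c:9](-c2ccncc2)[n:8][cH:6]1`. The step drawn here, read from left to right, is a ring closure of a C-acyl nitrile ylide to an oxazole.

On the left stands a single open-chain molecule with two formal charges: a negative one on C6, which bears one hydrogen, and a positive one on N8. The methyl ester group sits next to C6; its carbonyl carbon is C2 and its carbonyl oxygen is O5. N8 is triply bonded to C9, and C9 carries a pyridyl ring, joined at the ring carbon opposite the ring nitrogen. On the right stands a single neutral molecule, an oxazole, whose five-membered ring carries a methoxy group and the pyridyl ring. The new bond is C9-O5: it joins the carbonyl oxygen to the carbon bearing the pyridyl ring and closes the ring. No bond breaks outright in the drawing. C2-O5 drops to a single bond, and O5 becomes the ring oxygen. C6-C2 rises to a double bond. C9-N8, drawn triple on the left, drops to a double bond on the right.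

The two reaction energies told here are taken between the reactant and the product, each at its lowest located minimum, as the product side's energy less the reactant side's; throughout this class one molecule becomes another; the level is B3LYP-D3(BJ)/def2-SVP in the gas phase, for geometries and harmonic frequencies too. A correction of +2.3 kcal/mol leads from this step's reaction energy of -24.7 kcal/mol in electronic energy to -22.4 kcal/mol with zero-point energy. Every vibration keeps some energy even at absolute zero, its zero-point energy, and the correction is the change of that energy; the number of molecules stays the same, so no free motion is traded for vibration: the correction comes from vibrations that have grown stiffer or softer. Over all 17,607 computed steps in which one molecule becomes another, whatever their class, none larger than 26 non-hydrogen atoms, the correction has a median of 0.0 kcal/mol, and four in five lie between -0.9 kcal/mol and +1.9 kcal/mol; a step of an unknown class can go by the rule by the count of molecules: its electronic reaction energy alone, with a margin of 1.9 kcal/mol. Taken by itself, this class has 54 counted steps with a median correction of +2.2 kcal/mol, and +1.8 kcal/mol to +2.5 kcal/mol holds four in five; this step's own correction lies inside that range. On a further step of the class the estimate of the reaction energy with zero-point energy is its electronic reaction energy plus 2.2 kcal/mol, with a margin of 0.4 kcal/mol, that range's farthest reach from its median, which covers at least four in five of the counted steps; both margins are on the correction between the two kinds of energy, neither on the level's own error. On this step the rule by the count of molecules adds nothing: -24.7 kcal/mol against -22.4 kcal/mol computed, 2.3 kcal/mol apart, outside the count's margin of 1.9 kcal/mol. The class's rule yields -24.7 kcal/mol plus 2.2 kcal/mol, that is -22.5 kcal/mol, and leaves 0.1 kcal/mol to the computed -22.4 kcal/mol: inside the class's margin of 0.4 kcal/mol; of the two the class's rule lands nearer. With the geometries unchanged, a better level, ωB97M-V/def2-TZVP, gives this step an electronic reaction energy of -32.2 kcal/mol.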